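Begin with the bonds in this step: `C[C@H](c1ccccc1)[C:6](C1SCCCS1)=[O:2].[RuH:3]<-1<-2<-3<-4<-56(<-[NH:5](C)CC[O]6)<-[c]6([cH]5[cH]1[c]4(C(C)C)[cH]3[cH]62)C>>C[C@H](c1ccccc1)[C@H:6](C1SCCCS1)[OH:2].[Ru:3]<-1<-2<-3<-4<-56(<-[cH]7[cH]1[c]5([cH]2[cH]4[c]37C(C)C)C)[N:5](CC[O]6)C`; by the drawing, C6-H3 and O2-H5 form while Ru3-H3 and N5-H5 break. The step is a transfer of two hydrogens, one from ruthenium and one from nitrogen, to a carbonyl group. What sits on the metal? In the starting complex Ru3 holds cymene and an amino alkoxide, with the cymene ring held side-on and the chelate joined to Ru3 through N5 and its alkoxide oxygen. Now find the moving atoms: H3 is the hydride on Ru3, and H5 sits on N5, which also bears a methyl group. Their target is the ketone, where C6 carries a dithiane ring and a phenylethyl group. In the end drawing, C6 holds the former H3 and O2 holds the former H5, which leaves you an alcohol and a ruthenium amido complex. The origin of both energies and geometries is OrbMol v2 (a neural network potential). The drawing leaves you three questions: how do the partners lie, how far has each hydrogen travelled at the top, and does the path run in one stage?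

Take the partners first. Do they drift apart? At the start and at the end the two drawn molecules make up one complex. Can you compare distances at those two points? No bond lengths are given for the start and the end, as too few were checked. Then go to the top of the path. How far has H3 travelled? C6-H3 reads 1.19 Å at the saddle point, and Ru3-H3 is 1.94 Å in the transition structure. And H5? N5-H5 reads 1.18 Å in the transition structure, and O2-H5 is 1.32 Å at the transition state. How straight are the two paths? The angle Ru3-H3-C6 is 150° in the transition structure, and the angle N5-H5-O2 measures 170° in the transition structure. What about the frame around them? O2-C6 is 1.33 Å at the saddle, and Ru3-N5 is 2.10 Å at the saddle. Where does this leave the transfer? The hydride still bridges metal and carbon at the transition state, nearer to carbon, while the proton is on the move. Must the path run in one stage? A stop on the way, at an ion pair in which only the hydride has moved, is not ruled out by this method, and it would mean a second saddle point.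

Now you can turn to the energies. OrbMol v2 approximates ωB97M-V/def2-TZVPD; a small network taught at that level on like steps corrected the electronic energies. What should you keep in mind as you read them? The electronic energies include no zero-point energy, while a hydrogen moves in this step. The scale is gas-phase electronic energy, from the starting minimum. From there, you climb a barrier that comes to 12.7 kcal/mol. The start is one located arrangement of the partners, in one conformer, which need not be the lowest. And where does the path finish? The end lies at 0.2 kcal/mol against the start, which counts as level.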